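`C[C:7](C#N)=[N+:3]=[N-:2].C[CH:5]=[S:1]`

Five atoms make the ring: C7, N3, N2, C5 and S1. I go round it: C7 to N3, N3 to N2, N2 to C5, C5 to S1, S1 back to C7. The reaction as drawn is `C[C:7](C#N)=[N+:3]=[N-:2].C[CH:5]=[S:1]>>C[C@@:7]1(C#N)[N:3]=[N:2][C@@H:5](C)[S:1]1`. The step drawn here, read from left to right, is a 1,3-dipolar cycloaddition of a diazo compound to a thiocarbonyl group. Partner A is `C[C:7](C#N)=[N+:3]=[N-:2]`, which bears N2, N3 and C7, and partner B is `C[CH:5]=[S:1]`, which bears S1 and C5.

I read the drawing now. The ring holds three atoms of partner A and two of partner B. Two bonds form: C7-S1 and N2-C5. C7-N3 drops to a single bond. S1-C5 drops to a single bond as well. N3-N2 is drawn double on both sides, so the drawing gives me no change there. C7 carries a methyl group and a cyano group. C5 carries a methyl group and one hydrogen. N3 bears a formal positive charge and N2 a formal negative charge.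

That leaves me with open questions. How long are the new bonds at the transition state? Has one of them come further than the other? Which partner gives electrons? What does it cost to bend each partner into shape?

I take the lengths now. The optimised structure has C7-S1 at 2.50 Å and N2-C5 at 2.17 Å at the transition state. The closed ring has a C7-S1 distance of 1.85 Å at the product end of the path and an N2-C5 distance of 1.47 Å.

Lengths alone give me no measure of progress, so I turn to bond orders. Bond orders are Wiberg bond orders in the IAO basis and charges are IAO charges, at B3LYP-D3(BJ)/def2-SVP. The new bonds show C7-S1 with a bond order of 0.30 at the transition state and N2-C5 with a bond order of 0.34. The other ring bonds show C7-N3 with a bond order of 1.24, S1-C5 with a bond order of 1.55 and N3-N2 with a bond order of 2.28.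

How far has each new bond come? C7-S1 has made 30% of its change in bond order, and N2-C5 has made 33% of its change in bond order. At the transition state, N2-C5 and C7-S1 are about equally far along. Where does this point lie between the two ends? On average the two forming bonds stand at 32% of their change in bond order at the transition state, and the saddle point is early. The path has a single stage.

Now the electrons. Partner A has given up 0.12 e of charge at the transition state, and partner B has taken up 0.12 e of charge at the transition state.

I am ready for the energies. The setting, unless another is named: electronic energy, M06-2X/def2-TZVP//B3LYP-D3(BJ)/def2-SVP, the gas phase, with a barrier measured from the separated molecules. How high is the climb? The calculation gives a 7.0 kcal/mol barrier above the separated molecules, in electronic energy at M06-2X/def2-TZVP//B3LYP-D3(BJ)/def2-SVP in the gas phase.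

What does the bending cost? The electronic distortion energy of partner A at B3LYP-D3(BJ)/def2-SVP in the gas phase, 15.3 kcal/mol, is larger than that of partner B, 4.4 kcal/mol. Against that stands an electronic interaction energy of -17.1 kcal/mol between the two distorted partners at the transition state at B3LYP-D3(BJ)/def2-SVP in the gas phase.

I have one question left. Where does the step end? It ends with a -30.9 kcal/mol reaction energy between the separate, relaxed molecules of the two sides, in electronic energy at M06-2X/def2-TZVP//B3LYP-D3(BJ)/def2-SVP in the gas phase.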